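Start with what sits where on the drawing. In the ring of `O=c1o[cH:8][cH:2][cH:6][cH:4]1`, C8 is bonded to the ring oxygen, C4 is bonded to the ring carbonyl carbon, and C2 and C6 lie between those two. In `CNC(=O)[CH:3]=[CH2:1]`, C3 carries the amide group, which has a methyl on its nitrogen, and C1 is the bare methylene end of the double bond. Drawn out with labels, the step is `O=c1o[cH:8][cH:2][cH:6][cH:4]1.CNC(=O)[CH:3]=[CH2:1]>>CNC(=O)[C@@H:3]1[C@@H:8]2OC(=O)[C@@H:4]([CH:6]=[CH:2]2)[CH2:1]1`.

The step drawn here, read from left to right, is a Diels-Alder reaction of a 2-pyrone with an alkene.

Two bonds form, C4-C1 and C8-C3. In the drawn product, C1-C3, C8-C2 and C4-C6 drop to single bonds and C6-C2 rises to a double bond.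

The forecaster judged the amide group a mild activator of the alkene. It reasoned that the ring would pay a cost for losing its delocalization. The forecaster concluded that both would weigh on the barrier. The forecaster argued that the ring oxygen and the ring carbonyl would polarize the two ring ends unevenly. It mistook C8 for the richer end and C4 for the poorer one, when in this ring it is the other way round. The forecaster expected C1 to be the electron-poor alkene carbon. Attack at that carbon should put C4-C1 in front, with C8-C3 lagging. The forecaster pictured both new bonds well on their way at the transition state, which would make it central. It also expected a single stage with no hidden intermediate.

Now for the path itself. Unless something else is named, an energy here is an electronic energy at B3LYP-D3(BJ)/def2-SVP in the gas phase and a barrier is counted from the complex of the two partners. By bond order is meant the Wiberg bond order in the IAO basis, by charge the IAO charge.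

Where does the transition state lie? The transition state is reached at 48% of the stretch of the path in which the bonds change.

The atoms to watch there are C4, C1, C8 and C3. 50% into the stretch of the path in which the bonds change, the electronic energy at B3LYP-D3(BJ)/def2-SVP in the gas phase stands at 23.1 kcal/mol above the complex of the two partners; C4-C1 is 2.18 Å long (bond order 0.41), C8-C3 is 2.16 Å long (0.41).

Next, the height of the climb. For this step the calculation finds a 25.3 kcal/mol barrier at ωB97M-V/def2-TZVP//B3LYP-D3(BJ)/def2-SVP in the gas phase, in electronic energy, above the complex of the two partners, and next to it stands a 23.1 kcal/mol barrier at B3LYP-D3(BJ)/def2-SVP in the gas phase, in electronic energy, above the complex of the two partners. The blind forecast of 22.0 kcal/mol for the barrier in electronic energy above the complex of the two partners at B3LYP-D3(BJ)/def2-SVP in the gas phase turned out 1.1 kcal/mol too low, which counts as a hit.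

Now the position of the saddle point. The blind forecast that the transition state would be central holds: early or late is judged here by the bond orders: on average the two forming bonds have come 41% of their way at the transition state (early under 40%, late over 60%), which makes it central; the place on the way, in per cent of the stretch, is a second measure.

Do C4-C1 and C8-C3 change together or one after the other? The blind forecast that C4-C1 would change before C8-C3 along the path does not hold: along the path C4-C1 and C8-C3 change together. C4-C1 reaches half of its change at 54% of the stretch of the path in which the bonds change, and C8-C3 reaches half of its change at 55% of that stretch.

The blind forecast that the path would run in one stage holds: along the path the bonds change in one stage.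

Look again at C4-C1 and C8-C3. 98% into the stretch of the path in which the bonds change, the electronic energy at B3LYP-D3(BJ)/def2-SVP in the gas phase stands at 9.0 kcal/mol below the complex of the two partners; C4-C1 is 1.68 Å long (bond order 0.90), C8-C3 is 1.64 Å long (0.91).

The path goes on beyond the point at 98% of that stretch: the energy there is still 8.2 kcal/mol above the minimum at the product end of the path. The step comes out with a -17.2 kcal/mol reaction energy at B3LYP-D3(BJ)/def2-SVP in the gas phase, in electronic energy, between the minima at the two ends of the path.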